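`FC(F)(F)[C:8]#[N+:1][S-:6].C[C:3](c1cccnc1)=[CH2:4]>>C[C@@:3]1(c2cccnc2)[S:6][N:1]=[C:8](C(F)(F)F)[CH2:4]1`

`C[C:8]#[N+:1][S-:6].C[C:3](c1cccnc1)=[CH2:4]>>C[C:8]1=[N:1][S:6][C@:3](C)(c2cccnc2)[CH2:4]1`

The pair shown is made of two reactions of a single class: from left to right as drawn, a 1,3-dipolar cycloaddition of a nitrile sulfide to an alkene each time.

Both reactions share one alkene, whose C3 carries a methyl group and a pyridine ring and whose C4 is a methylene end. On the left-hand side of each stands this alkene beside a nitrile sulfide, an open chain of C8, N1 and S6 with a triple bond C8-N1, a formal positive charge on N1 and a formal negative charge on S6. On the right-hand side of each stands one neutral molecule. Its ring has five members. Read around the ring, the atoms are S6, N1, C8, C4 and C3. Two bonds form in both reactions: C8-C4 forms between the nitrile carbon and the methylene end, and S6-C3 forms between the sulfur and the alkene carbon that bears the pyridine ring. No bond is lost outright. C8-N1, a triple bond on the left-hand side, is a double bond on the right-hand side; C3-C4 drops to a single bond. The formal charges on N1 and S6 are gone. The one group that is changed sits on C8: a trifluoromethyl group in the trifluoromethyl member, a methyl group in the methyl member. On the left-hand side it stands on the carbon end of the nitrile sulfide, directly on an atom whose bonds change. On the right-hand side it is the substituent on C8, the ring atom between N1 and C4.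

The structures of reactants and products were optimised once, at B3LYP-D3(BJ)/def2-SVP, and both levels use them; lower means further towards the negative; at 1.0 kcal/mol or less apart, two reaction energies are too close to call; the reaction energies compared are electronic ones, for the gas phase; right-hand side less left-hand side, taken between the separate, relaxed molecules of the two sides: that is either member's reaction energy.

The reaction energies at B3LYP-D3(BJ)/def2-SVP are -51.3 kcal/mol (the trifluoromethyl member) and -40.8 kcal/mol (the methyl member): the trifluoromethyl member is lower in reaction energy by 10.5 kcal/mol.

At ωB97M-V/def2-TZVP the trifluoromethyl member shows a reaction energy of -59.5 kcal/mol, the methyl member one of -48.0 kcal/mol, so that the trifluoromethyl member lies 11.5 kcal/mol lower.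

Subtracting the trifluoromethyl member's reaction energy from the methyl member's gives the energy of a formal exchange: the methyl member's reaction forwards, the trifluoromethyl member's backwards.

Between B3LYP-D3(BJ)/def2-SVP and ωB97M-V/def2-TZVP the shifts in reaction energy are -8.2 kcal/mol for the trifluoromethyl member, -7.2 kcal/mol for the methyl member; the difference was +10.5 kcal/mol and becomes +11.5 kcal/mol: a change of 1.0 kcal/mol.

The count for this class covers 1,131 pairs built from 621 reactions: by size, reaction energies shift by 7.4 kcal/mol in the median and differences change by 0.5 kcal/mol; eight in ten differences change by no more than 1.1 kcal/mol; of 879 pairs with a lower member at B3LYP-D3(BJ)/def2-SVP, that member is still the lower at ωB97M-V/def2-TZVP in 798, the other one in none, and the call is too close in 81; that count includes this pair.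

Given a further pair from this class, no correction is applied: the difference at B3LYP-D3(BJ)/def2-SVP is taken over at ωB97M-V/def2-TZVP, and eight times out of ten that misses by 1.1 kcal/mol or less; in 798 of the 879 ranked pairs the lower member stays the same; single reaction energies are shifted at least twice as much, 7.4 kcal/mol against 0.5 kcal/mol in the median; whether either level is right in itself, these counts do not say.

For this pair the rule is off by 1.0 kcal/mol, a miss within the 1.1 kcal/mol that covers eight pairs in ten; the ranking is the same both times: the trifluoromethyl member lies lower at B3LYP-D3(BJ)/def2-SVP and at ωB97M-V/def2-TZVP.

How often such an estimate holds was counted on some computed cases of the class; for further cases it may hold less often.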